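The bonds to be made and broken in `Fc1cc(F)cc([N+:7]([BH3-:8])=[CH2:4])c1>>Fc1cc(F)cc([N:7]([BH2:8])[CH3:4])c1` are H8-C4, which forms, and B8-H8, which breaks. The step drawn here, read from left to right, is a hydride shift from boron to carbon in the Lewis adduct of a borane and an imine. The step starts from the Lewis adduct of the borane and the imine, and the B-N bond stays; the saddle point and the path are computed here for that adduct alone, in the gas phase. The reactant `[BH3-:8][N+:7](=[CH2:4])c1cc(F)cc(F)c1` is neutral overall and carries two formal charges as drawn: plus on N7 and minus on B8. N7 has three neighbours: B8, the methylene carbon C4, joined to it by a double bond, and one carbon of a benzene ring. That ring carries fluorine atoms at both positions meta to N7. B8 is four-coordinate and bears three hydrogens, one of them H8, while C4 bears two hydrogens. H8 is linked to C4 through the chain of B8 and N7, so the hydrogen shifts between two atoms that are both bonded to N7. As H8 arrives on C4, the C4-N7 bond drops to a single bond. In the product `[BH2:8][N:7]([CH3:4])c1cc(F)cc(F)c1`, C4 is a methyl carbon on N7, B8 is a three-coordinate boron with two hydrogens, and both formal charges are gone. Counted from the reactant at its lowest located minimum: electronic energies, gas phase, geometries from B3LYP-D3(BJ)/def2-SVP throughout. From M06-2X/def2-TZVP to ωB97M-V/def2-TZVP this step's barrier goes from 25.9 kcal/mol to 25.8 kcal/mol: by -0.1 kcal/mol. The median move among 108 steps of its class computed alike is -0.5 kcal/mol; the middle eight tenths reach from -0.9 kcal/mol to +0.3 kcal/mol: this step lies inside that span. Little comes from the class's median move, -0.5 kcal/mol, so look to the allowance; take the barrier at M06-2X/def2-TZVP of a next step computed alike and add the median of its class; the barrier at ωB97M-V/def2-TZVP should lie within 0.8 kcal/mol of that: in eight of ten cases or more a counted step stayed within the allowance. With nothing added this step's barriers at M06-2X/def2-TZVP and at ωB97M-V/def2-TZVP lie 0.1 kcal/mol apart; adding the median gives 25.4 kcal/mol and leaves 0.4 kcal/mol: within the allowance; on this step the median added makes the miss larger, not smaller. This step belongs to the 108 steps counted.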